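Take the bonds that form and break first, in this step: `[CoH:6]<-1(<-[C-]#[O+])(<-[CH:1]([C@H]2CC(=O)c3c(S2)cccc3)=[CH2:3]1)(<-[C-:2]#[O+])<-[P:4](c1ccccc1)(C)C>>[Co:6](<-[C-:2]#[O+])([C@@H:1]([C@@H]1Sc2ccccc2C(C1)=O)[CH3:3])(<-[P:4](C)(C)c1ccccc1)<-[C-]#[O+]`. C3-H6 forms while Co6-H6 and Co6-C3 turn into an agostic contact. What happens here is a hydride shift from cobalt to the end carbon of a bound alkene. An arrow marks a ligand atom that lends electrons to the metal, and arrows from neighbouring carbons stand together for one side-on hold. Both geometries and energies rest on a neural network potential named OrbMol v2; OrbMol v2 aims to copy ωB97M-V/def2-TZVPD, and a small network trained at that level on like steps corrected both geometries and energies.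

Now read the metal with me. Co6 carries the hydride H6 and the alkene C1-C3 at the start. The ligands of Co6 at the start include dimethylphenylphosphine and two carbon monoxide ligands. The phosphine sits on Co6 through P4, and C2 labels one of the carbonyl carbons. At C1 the alkene carries a thiochromanone, a six-membered ring of sulfur and a ketone, fused to a benzene ring. Neither the sulfur nor the ketone touches the metal in either drawing. In the end drawing C1 is an alkyl carbon on Co6, and C3 with H6 makes a methyl group on C1. Both carbonyls and the phosphine stay on Co6 at both ends, and C1 and C3 go from a double bond to a single bond.

The drawing leaves several matters open. How does the alkene lie against the hydride? At the start the alkene lies across the line from Co6 to H6, and at the transition state it is still partly turned. Where does the phosphine stand as the hydrogen moves? At the start P4 stands beside H6 on Co6, and at the end it still stands beside H6. Does the end form keep any hold on the moved hydrogen? At the end H6 and C3 are held by Co6 in an agostic contact, which the drawing leaves out. Which spin state did the calculation take? All three points were treated with paired spins, as a singlet. Were other ligand arrangements tried? Forms with the ligands rearranged were not computed. And other sites on the molecule? No other reactive group of the molecule was examined.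

Now the shape, starting with the travelling hydrogen. At the saddle point C3-H6 is 1.65 Å, in the product form 1.16 Å. At the saddle point Co6-H6 measures 1.49 Å; it is 1.47 Å in the reactant form and 1.77 Å in the product form. Co6-C3 runs from 2.04 Å in the reactant form to 2.06 Å at the saddle and to 2.22 Å in the product form. Along the alkene, C1-C3 is 1.40 Å in the reactant form, 1.42 Å in the transition state and 1.50 Å in the product form. Co6-C1 is 2.01 Å at the saddle and 1.95 Å in the product form. At the transition state the angle C1-Co6-H6 comes to 82°, and at the transition state the angle Co6-H6-C3 comes to 82°. On the carbonyl side, at the saddle point Co6-C2 is 1.79 Å; it is 1.80 Å in the reactant form and 1.77 Å in the product form.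

Last, the energies. Barriers are counted from the first minimum, in gas-phase electronic energy. The step costs a climb of 11.7 kcal/mol to the saddle point. The path was traced from one initial conformer. End minus start comes to -0.7 kcal/mol, and the two count as level. Zero-point energy is left out of the electronic energies, and a hydrogen moves in this step. The calculation did not choose which carbon ends on cobalt; the drawing set it.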